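`C[C:3]1(C)[CH:4]=[CH:9][C:8](C=O)=[CH:1][S:7]1`

Two methyl groups sit on C3, the saturated ring carbon bonded to sulfur S7, and an aldehyde group sits on C8, next to C1, the other carbon bonded to sulfur. The ring as drawn has six atoms, one of them sulfur. The step as drawn is `C[C:3]1(C)[CH:4]=[CH:9][C:8](C=O)=[CH:1][S:7]1>>C[C:3](C)=[CH:4]/[CH:9]=[C:8](/C=O)[CH:1]=[S:7]`.

The step drawn here, read from left to right, is a six-electron ring opening of a 2H-thiopyran, in which the bond from sulfur to the saturated ring carbon breaks, to an open-chain thiocarbonyl compound with a cis middle double bond.

Reading the two drawings side by side: S7-C3 breaks; S7-C1 rises to a double bond; C3-C4 rises to a double bond; C9-C8 rises to a double bond; C4-C9 drops to a single bond; C8-C1 drops to a single bond.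

From the structures one would expect the two methyl groups to weaken the breaking bond and to lower the barrier. The forecaster reasoned that the aldehyde group should extend the conjugated system and should ease both the transition state and the product. The forecaster judged the opening unfavourable because carbon-sulfur pi bonding should be weak and, it mistakenly thought, the open chain should lose the cyclic delocalization of the ring, though in fact the saturated C3 keeps the conjugation from closing into a cycle. It expected the open chain to lie above the closed ring. It expected a barrier set by these helps on one side and that cost on the other.

How high is the climb to the saddle point? For the figures that come next, here the level is ωB97M-V/def2-TZVP//B3LYP-D3(BJ)/def2-SVP in the gas phase, energies are told in electronic energy and a barrier is measured from the reactant at its lowest located minimum, save where something else is named. The calculation finds a barrier of 29.8 kcal/mol in electronic energy above the reactant at its lowest located minimum at ωB97M-V/def2-TZVP//B3LYP-D3(BJ)/def2-SVP in the gas phase. The blind forecast of 29.0 kcal/mol for the barrier in electronic energy above the reactant at its lowest located minimum at ωB97M-V/def2-TZVP//B3LYP-D3(BJ)/def2-SVP in the gas phase came out 0.8 kcal/mol too low, which counts as a hit.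

A synthetic chemist will want to know what happens to that figure as the energy is dressed up step by step. The first correction brings a barrier of 28.4 kcal/mol in electronic energy with zero-point energy above the reactant at its lowest located minimum at ωB97M-V/def2-TZVP//B3LYP-D3(BJ)/def2-SVP in the gas phase. Next comes a barrier of 28.5 kcal/mol in enthalpy above the reactant at its lowest located minimum at ωB97M-V/def2-TZVP//B3LYP-D3(BJ)/def2-SVP in the gas phase. After that stands a barrier of 28.2 kcal/mol in free energy (harmonic, 1 atm) above the reactant at its lowest located minimum at ωB97M-V/def2-TZVP//B3LYP-D3(BJ)/def2-SVP in the gas phase. Handling the soft vibrations differently yields a barrier of 28.1 kcal/mol in free energy (low modes after Grimme, 1 atm) above the reactant at its lowest located minimum at ωB97M-V/def2-TZVP//B3LYP-D3(BJ)/def2-SVP in the gas phase.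

The standard state of a free energy fixes the pressure or concentration at which each species is counted, and for dissolved species that is a molar concentration. Changing it gives a barrier of 28.2 kcal/mol in free energy (harmonic, 1 M) above the reactant at its lowest located minimum at ωB97M-V/def2-TZVP//B3LYP-D3(BJ)/def2-SVP in the gas phase and a barrier of 28.1 kcal/mol in free energy (low modes after Grimme, 1 M) above the reactant at its lowest located minimum at ωB97M-V/def2-TZVP//B3LYP-D3(BJ)/def2-SVP in the gas phase.

The count also has a second possible start, since the minimum at the reactant end of the path is a starting point of its own. From there the calculation has a barrier of 29.8 kcal/mol in electronic energy above the minimum at the reactant end of the path at ωB97M-V/def2-TZVP//B3LYP-D3(BJ)/def2-SVP in the gas phase.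

Now for where the step leads. The path closes with a reaction energy of 24.1 kcal/mol in electronic energy between the minima at the two ends of the path at ωB97M-V/def2-TZVP//B3LYP-D3(BJ)/def2-SVP in the gas phase. The geometry method reports a reaction energy of 19.0 kcal/mol in electronic energy between the minima at the two ends of the path at B3LYP-D3(BJ)/def2-SVP in the gas phase. The step carries a reaction energy of 19.1 kcal/mol in electronic energy between the reactant and the product, each at its lowest located minimum at ωB97M-V/def2-TZVP//B3LYP-D3(BJ)/def2-SVP in the gas phase. The blind forecast of 13.0 kcal/mol for the reaction energy in electronic energy between the reactant and the product, each at its lowest located minimum at ωB97M-V/def2-TZVP//B3LYP-D3(BJ)/def2-SVP in the gas phase came out 6.1 kcal/mol too low.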